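Everything starts from the reaction as drawn, `C[Si](C)(C)[C:8]([C@@H:2](F)[CH2:6][CH:4]=[CH2:1])=[CH2:3]>>C[Si](C)(C)/[C:8](=[CH:2]\F)[CH2:3][CH2:1][CH:4]=[CH2:6]`. As drawn, from left to right, this step is a Cope rearrangement. On seeing these structures, the forecaster reasoned that six carbons would move in concert through one cyclic transition state. The drawing gives the chain: C1 is double-bonded to C4, C4 is joined to C6, C6 to C2, C2 to C8, and C8 is double-bonded to C3. C2 bears the fluorine and C8 bears the trimethylsilyl group. C1-C3 forms and C6-C2 breaks. C4-C6 and C2-C8 each rise to a double bond, and C1-C4 and C8-C3 each drop to a single bond. The path in question is the boat: at the saddle point the six ring atoms lie roughly as in the boat form of cyclohexane, and not as in its chair form.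

The forecaster judged the boat less favourable than the chair because the central atoms of the two allyl halves would stand in an eclipsed, repulsive contact. A barrier above the usual chair value was therefore expected. The forecaster assumed that the trimethylsilyl group would have little direct effect on the atoms making the new bond. The fluorine looked more important to it. The forecaster reasoned that C2 would gain allylic radical character in the transition state. The fluorine lone pairs should then donate into the developing partial p orbital on that carbon. This donation should ease the cleavage and should leave the breaking C6-C2 longer than the forming C1-C3. The forecaster concluded that a pericyclic boat of this kind would stay balanced, with both partial bonds long and comparable, and that the transition state would be central.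

Now the calculation. Here the level is ωB97M-V/def2-TZVP//B3LYP-D3(BJ)/def2-SVP in the gas phase, energies are told in electronic energy and a barrier is measured from the reactant at its lowest located minimum, save where something else is named. Turning to the height of the step, on the geometries optimised at B3LYP-D3(BJ)/def2-SVP, the saddle point's and those of the minima on both sides, the barrier in electronic energy above the reactant at its lowest located minimum in the gas phase comes to 39.7 kcal/mol at B3LYP-D3(BJ)/def2-SVP, 39.1 kcal/mol at B3LYP-D3(BJ)/def2-TZVP, 45.6 kcal/mol at M06-2X/6-31G(d), 47.4 kcal/mol at ωB97X-D/def2-SVP and 47.3 kcal/mol at ωB97M-V/def2-TZVP. The blind forecast of 40.0 kcal/mol for the barrier in electronic energy above the reactant at its lowest located minimum at ωB97M-V/def2-TZVP//B3LYP-D3(BJ)/def2-SVP in the gas phase lies 7.3 kcal/mol under the calculated value. Between the two ends of the step the calculation has a reaction energy that comes to 0.4 kcal/mol in electronic energy between the reactant and the product, each at its lowest located minimum at ωB97M-V/def2-TZVP//B3LYP-D3(BJ)/def2-SVP in the gas phase.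

The path runs in one stage, through a saddle point with a single imaginary frequency of 530i cm-1. The new bond in this optimised structure stands at C1-C3 at 2.21 Å at the transition state; the forecast of 2.12 Å for C1-C3 is 0.09 Å shorter than the calculated value and counts as a hit. The bond on its way out stands at C6-C2 at 2.20 Å. The forecast of 2.28 Å for C6-C2 is 0.08 Å longer than the calculated value and counts as a hit. C1-C3 at the transition state, 2.21 Å, and C6-C2, 2.20 Å, are about the same. For scale, the path also has C6-C2 at 1.53 Å at the reactant end of the path, and its other end has C1-C3 at 1.55 Å at the product end of the path. Of the stretching of the two forming and breaking bonds in the imaginary mode, C1-C3 makes up 51%, and of the stretching of the two forming and breaking bonds in the imaginary mode, C6-C2 makes up 49%.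

What remains is the look of the saddle point in terms of bonding. The bond orders are of Wiberg's kind, in the IAO basis and the charges are IAO charges, at B3LYP-D3(BJ)/def2-SVP. The calculation assigns a bond order of 0.40 for C1-C3 at the transition state and a bond order of 0.39 for C6-C2. Within the chain, the same structure carries a bond order of 1.48 for C4-C6 and a bond order of 1.41 for C2-C8. Beside these stand a bond order of 1.47 for C1-C4 and a bond order of 1.45 for C8-C3. C1-C3 has made 41% of its change in bond order, and C6-C2 has made 60% of its change in bond order. On average the two forming and breaking bonds stand at 51% of their change in bond order. The blind forecast that the transition state would be central holds: this is a central transition state.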